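`C[CH:7](/[N:3]=[N:8]\O)[CH3:5]`

How far apart do the two calculated barriers of this step lie, and what do I allow for on a next step of its kind?

Start with the groups at the reacting atoms. C7 is the central carbon of an isopropyl group: it bears H7, the methyl carbon C5 and a second methyl group, and its fourth bond goes to N3. N3 is joined by a double bond to N8, and N8 bears a hydroxyl group. The step as drawn is `C[CH:7](/[N:3]=[N:8]\O)[CH3:5]>>C[C-:7]=[N+:3]=[N:8]O.[CH4:5]`. Sorted by what happens to the bonds, this step stands with steps that start from one molecule, from two public data sets, recomputed alike, in which likewise a carbon-hydrogen bond forms, a carbon-carbon bond breaks, a carbon-hydrogen bond breaks and a carbon-nitrogen single bond becomes a double bond. The sorting looks at the changing bonds and at which of them share an atom, at nothing beyond in the molecule; the members hold up to 10 non-hydrogen atoms.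

One molecule goes in and two come out. The methyl carbon C5 leaves C7, so C7-C5 breaks. H7 leaves C7 as well: C7-H7 breaks and C5-H7 forms. At the saddle point C7, C5 and H7 form a ring of three atoms, and N3 and N8 lie outside it. C7-N3 rises to a double bond. One product is methane, whose carbon C5 now bears the former H7 among its four hydrogens. In the other product C7 bears the remaining methyl group, no hydrogen and a formal negative charge, and N3 bears a formal positive charge.

Electronic energies in the gas phase, barriers from the minimum at the reactant end of the path; both levels on geometries from B3LYP-D3(BJ)/def2-SVP. This step's barrier reads 84.6 kcal/mol at M06-2X/def2-TZVP and 85.3 kcal/mol at ωB97M-V/def2-TZVP, a move by +0.7 kcal/mol. The class's own record, 94 steps computed alike: a median move of -0.3 kcal/mol, eight of ten from -1.1 kcal/mol to +1.1 kcal/mol: this step lies inside that span. The class's median move is small, -0.3 kcal/mol, so it is the allowance that counts; take the barrier at M06-2X/def2-TZVP of a next step computed alike and add the median of its class; the barrier at ωB97M-V/def2-TZVP should lie within 1.4 kcal/mol of that: it held in eight of ten or more of these steps. Taken as it is, this step's barrier at M06-2X/def2-TZVP misses the one at ωB97M-V/def2-TZVP by 0.7 kcal/mol; the class's median added gives a sum of 84.3 kcal/mol, 1.0 kcal/mol away: within the allowance; for this one step adding the median widens the miss. The 94 steps counted include this step.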